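Start with what is drawn: `CCC[NH2+:1][BH3-:5].C1COC([CH:3]=[O:2])O1>>CCC[NH:1][BH2:5].C1COC([CH2:3][OH:2])O1`. The partner `[BH3-:5][NH2+:1]CCC` carries H5 on boron B5 and H1 on nitrogen N1. The aldehyde `[O:2]=[CH:3]C1OCCO1` offers its carbon C3 and its oxygen O2. Which bonds must change? H5-C3 and H1-O2 form, while B5-H5 and H1-N1 break. Now make the one change: replace that aldehyde with `CCC[CH:3]=[O:2]`. Where does the varied group sit? Directly on C3, an atom that gains a bond. In one member it is a 1,3-dioxolan-2-yl ring, whose ring carbon bears two oxygens; in the other it is a propyl chain.

What would you expect from these structures? The forecaster reasoned that hydride delivery to C3 would decide the matter. It argued that the two ring oxygens would drain electron density from C3. It thought that a propyl chain would do nothing of the kind. The forecaster also reasoned that the same pull would make O2 a poorer proton acceptor. The forecaster concluded that the gain at C3 would outweigh this, and it expected the 1,3-dioxolan-2-yl member to have the lower barrier. It judged the size of the gap from that same weighing.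

The setting, unless another is named: electronic energy, ωB97M-V/def2-TZVP//B3LYP-D3(BJ)/def2-SVP, the gas phase, with a barrier measured from the separated molecules. For the ordering of the pair, the blind forecast that the 1,3-dioxolan-2-yl member would have the lower barrier holds: the barrier in electronic energy above the separated molecules at ωB97M-V/def2-TZVP//B3LYP-D3(BJ)/def2-SVP in the gas phase for the propyl member, 5.3 kcal/mol, is higher than that for the 1,3-dioxolan-2-yl member, 0.2 kcal/mol. The blind forecast of 2.0 kcal/mol for the gap by which the 1,3-dioxolan-2-yl member would lie below the other, both barriers taken in electronic energy above the separated molecules at ωB97M-V/def2-TZVP//B3LYP-D3(BJ)/def2-SVP in the gas phase, came out 3.1 kcal/mol too small. From one member to the other, the barrier in electronic energy above the separated molecules at ωB97M-V/def2-TZVP//B3LYP-D3(BJ)/def2-SVP in the gas phase of the propyl member lies 5.1 kcal/mol above that of the 1,3-dioxolan-2-yl member.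

Now look at the transition states. The group stands on C3. The next bonds to ask about are H5-C3 and B5-H5, the two that involve H5. By bond order is meant the Wiberg bond order in the IAO basis, at B3LYP-D3(BJ)/def2-SVP. The two members are about the same in the H5-C3 distance, the B5-H5 distance, the share of its change in bond order that H5-C3 has made and the share of its change in bond order that B5-H5 has made, all at the transition state.

What about H1, on its way from N1 to O2? In the calculation, H1-O2 at the transition state of the 1,3-dioxolan-2-yl member, 1.43 Å, is longer than that bond at the transition state of the propyl member, 1.34 Å. On the nitrogen side, H1-N1 at the transition state of the propyl member, 1.16 Å, is longer than that bond at the transition state of the 1,3-dioxolan-2-yl member, 1.11 Å. How far has each of these two bonds come? The share of its change in bond order that H1-O2 has made at the transition state of the propyl member, 32%, is larger than that at the transition state of the 1,3-dioxolan-2-yl member, 25%. For the breaking bond, the share of its change in bond order that H1-N1 has made at the transition state of the 1,3-dioxolan-2-yl member, 25%, is smaller than that at the transition state of the propyl member, 31%.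

How evenly do the bonds change within each member? At the transition state of the 1,3-dioxolan-2-yl member, H5-C3 is further along than H1-O2, and at the transition state of the propyl member, H5-C3 is further along than H1-O2.

Where does the step end? The reaction energy in electronic energy between the separate, relaxed molecules of the two sides at ωB97M-V/def2-TZVP//B3LYP-D3(BJ)/def2-SVP in the gas phase for the 1,3-dioxolan-2-yl member, -27.2 kcal/mol, is lower than that for the propyl member, -20.3 kcal/mol.

Does the barrier go along with the H1-O2 distance at the transition state?

In this pair the lower barrier in electronic energy above the separated molecules at ωB97M-V/def2-TZVP//B3LYP-D3(BJ)/def2-SVP in the gas phase goes with the longer H1-O2 distance at the transition state.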